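What could the forecaster see, and what not? It saw the two drawn structures, the reactant `C[C:3](N)([N:4]=[CH2:9])[NH:6]C` and the product `C/[C:3](N)=[N:4]/[CH2:9][NH:6]C`, the list of bonds that change, and the name of the method. It saw no length, no energy and no bond order from any calculation.

What do the drawings alone say? In the reactant N6, the methylamino nitrogen, is bonded to C3, and C3 also carries a methyl group, an amino group and N4. N4 is doubly bonded to the methylene carbon C9. In the product N6 is bonded to C9. Between the two drawings N6-C3 breaks and C9-N6 forms. C3-N4 rises to a double bond, and C9-N4 drops to a single bond. The reacting atoms C3, N4, C9 and N6 make a ring of four atoms at the saddle point.

How did the forecaster get from there to a barrier? The forecaster reasoned that the lone pair on N6 would add to C9 while the bond from N6 to C3 loosens. It reasoned that the amino group on C3 and the growing double bond to N4 could share the positive character building on C3. The forecaster thought that a shift through four centres would demand an awkward geometry, and it expected this to cost energy. It expected the lone-pair help to keep the barrier below that of an unassisted shift of this kind. The forecaster judged the product to be well stabilised, so it expected a transition state that would not be late. It guessed a central transition state. The forming bond should then be rather long, and the breaking bond was expected to be stretched to a slightly shorter value.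

What has to be known first is the geometry. At the saddle point the calculation gives 1.71 Å for N6-C3 and 1.81 Å for C9-N6 at the transition state. How far has each bond changed there? A definition is needed for that: by bond order is meant the Wiberg bond order in the IAO basis, by charge the IAO charge, at B3LYP-D3(BJ)/def2-SVP on the data set's geometries. The calculation then gives N6-C3 with a bond order of 0.70 at the transition state and C9-N6 with a bond order of 0.60. On the share of each change: N6-C3 has made 29% of its change in bond order, and C9-N6 has made 59% of its change in bond order. On the pair as a whole: on average the two forming and breaking bonds stand at 44% of their change in bond order. The two bonds to N4 come out as C3-N4 with a bond order of 1.08 and C9-N4 with a bond order of 1.37. Where does the charge sit? The calculation puts 0.36 e on C3 and -0.30 e on N6.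

How high is the saddle point? A convention comes before any energy: the level is B3LYP-D3/TZVP in the gas phase and the energies are given in electronic energy, unless something else is named; a barrier is counted from the reactant as the data set optimised it on its own. The saddle point and the energies, at B3LYP-D3/TZVP, come from the RGD1 data set, which assigned the saddle point to this reaction with a trained classifier and reports no path followed from it at a DFT level; ours, on the data set's geometries, are the bond orders and charges, at B3LYP-D3(BJ)/def2-SVP. The data set lists this step in the opposite direction: the side told here as the reactant is the one that it lists as the product, and the barrier told here is counted from the data set's own energies of the saddle point and of that side. The calculation gives a barrier in electronic energy at B3LYP-D3/TZVP in the gas phase (above the reactant as the data set optimised it on its own) that comes to 54.1 kcal/mol. For the two sides it gives a reaction energy in electronic energy at B3LYP-D3/TZVP in the gas phase (between the molecules of the two sides, each as the data set optimised it on its own) that comes to -14.9 kcal/mol. For the way back it gives a reverse barrier of 69.0 kcal/mol in electronic energy at B3LYP-D3/TZVP in the gas phase (above the product as the data set optimised it on its own).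

Now item by item. On the breaking bond: the blind forecast of 1.90 Å for N6-C3 at the transition state is 0.19 Å longer than the calculated value. On the forming bond: the forecast of 1.95 Å for C9-N6 is 0.14 Å longer than the calculated value and counts as a hit. On the place of the transition state: the blind forecast that the transition state would be central holds: this is a central transition state. On the barrier: the blind forecast of 31.0 kcal/mol for the barrier in electronic energy at B3LYP-D3/TZVP in the gas phase (above the reactant as the data set optimised it on its own) lies 23.1 kcal/mol under the calculated value.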